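`CO[C:4]([O:6][CH2:5][C:2](c1ccccc1)=[CH2:3])=[S:1]>>CO[C:4](=[O:6])[S:1][CH2:3][C:2](c1ccccc1)=[CH2:5]`

`CO[C:4]([O:6][CH2:5][C:2](OC(C)(C)C)=[CH2:3])=[S:1]>>CO[C:4](=[O:6])[S:1][CH2:3][C:2](OC(C)(C)C)=[CH2:5]`

Read from left to right, both reactions drawn here are of one class: each is a [3,3] rearrangement of an O-allylic thiono compound to the S-allylic thiolo compound, drawn as one step.

One group is changed between the two structures: the phenyl member has a phenyl ring on C2, and the tert-butoxy member has a tert-butoxy group there, bonded to C2 through its oxygen. The rest of the two reactants is the same. Each has a methylene end, C3, double-bonded to C2, and C2 is joined to a second methylene carbon, C5. C5 carries the oxygen O6, and O6 is bonded to C4. C4 bears a methoxy group and is double-bonded to the sulfur S1. In both reactions, S1-C3 forms and O6-C5 breaks in the same step. C4-O6 rises to a double bond, and S1-C4 drops to a single bond. C2-C3 drops to a single bond, and C5-C2 rises to a double bond. The varied group stands on C2, the middle carbon of the three-carbon unit. C2 belongs to neither S1-C3 nor O6-C5; it sits next to C3 and C5, the carbons of those two bonds. Each product has the sulfur bonded to C3, a carbonyl at C4 with O6 as its oxygen, and a methylene end at C5, double-bonded to C2, which keeps its phenyl or tert-butoxy group.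

The geometries come from B3LYP-D3(BJ)/def2-SVP for both kinds of energy, the harmonic frequencies from the same level; all barriers here come from one level, B3LYP-D3(BJ)/def2-SVP, in the gas phase; both members' barriers are counted from the reactant at its lowest located minimum; gaps of 1.0 kcal/mol or less are left uncalled; for the free energies every molecule counts as an ideal gas at 1 atm and 298.15 K. The members are compared by their chair transition states, and the boat ones are left out.

In electronic energy, the phenyl member has a barrier of 26.3 kcal/mol and the tert-butoxy member one of 28.1 kcal/mol: the two lie 1.8 kcal/mol apart, and the phenyl member has the lower barrier.

In free energy one finds a barrier of 25.4 kcal/mol for the phenyl member and of 26.4 kcal/mol for the tert-butoxy member; with 1.0 kcal/mol between the two, the barriers are too close to call.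

The change from electronic energy to free energy moves the phenyl member's barrier by -0.9 kcal/mol and the tert-butoxy member's by -1.7 kcal/mol; taken as the tert-butoxy member's barrier less the phenyl member's, the gap is +1.8 kcal/mol in electronic energy and +1.0 kcal/mol in free energy, a move of 0.8 kcal/mol.

Over 155 counted pairs, made of 135 reactions of this class, the sizes of the moves have these medians: 0.8 kcal/mol for a barrier, 0.6 kcal/mol for a gap; for eight of ten gaps the move is 1.1 kcal/mol or less; where the gap is called in electronic energy, in 83 pairs, the order holds in free energy in 65, turns in none and is too close to call in 18; this pair is one of those counted.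

As for a further pair of this class, carry the gap over from electronic energy to free energy unchanged and allow 1.1 kcal/mol, which covers eight cases of ten; a barrier by itself moves by 0.8 kcal/mol in the median, more than a gap (0.6 kcal/mol) but less than twice as far; these numbers are on the change of the kind of energy alone, not on how true the harmonic treatment is.

This pair's gap moves by 0.8 kcal/mol, within the allowance of 1.1 kcal/mol; the pair's order, called in electronic energy, comes too close to call in free energy.

How often such an estimate holds was counted on some computed cases of the class; for further cases it may hold less often.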